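Look at the drawing: `c1(C(OCC)=O)[c:4]([O-:2])nn(n1)C.[Br:1][CH2:7]c1ccc(cc1)F>>O(CC)C(=O)c1nn(n[c:4]1[O:2][CH2:7]c1ccc(cc1)F)C.[Br-:1]`. What sits on the reacting atoms? O2 carries the formal negative charge and is bonded to C4, a carbon of a five-membered ring with three nitrogens and two carbons. The other ring carbon, right next to C4, bears the ethyl ester group, and the middle ring nitrogen bears a methyl group. On the other partner, C7 is a methylene carbon bonded to Br1 and to a benzene ring, and that ring has fluorine para to C7. The step is a displacement of halide from an alkyl halide by an aryloxide. Which bonds change as drawn? One bond forms, O2-C7, and one breaks, C7-Br1, so both changes meet at C7. In the product O2 is bonded to C4 and C7, and bromide stands alone as an anion.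

What do you want to know about the transition state? How long are these two bonds, how do the three atoms line up, and which partner gives electrons? Take the breaking bond for comparison: the computation finds a C7-Br1 separation of 1.99 Å at the reactant end. Next to it stands 2.08 Å for O2-C7 and 2.44 Å for C7-Br1 at the transition state. And O2-C7 on the other side of the step? You read O2-C7 measuring 1.46 Å at the path's product end. How do O2, C7 and Br1 line up? The computed geometry has an angle O2-C7-Br1 of 168° in the transition state.

One word on terms: Wiberg bond orders and charges are from GFN2-xTB. How far has each bond changed? The calculation returns an O2-C7 bond order of 0.27 at the saddle point beside a C7-Br1 bond order of 0.50. And C4-O2, the bond that holds O2 on the ring? You have a C4-O2 bond order of 1.35. Which partner gives electrons? The substrate has given up charge at the transition state, and the fluorobenzyl bromide has taken up charge at the transition state.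

How high is the barrier? Energies and structures were computed with OrbMol v2, a neural network potential. Note that gas-phase electronic energy is meant, counted from the complex of both partners, unless said otherwise. For this step you get a barrier of 10.9 kcal/mol. A single starting conformer lies behind the barrier. The potential aims to copy ωB97M-V with def2-TZVPD.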